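How close can a forecast made from the structures alone come to the barrier and the transition state of this step?

Begin with what the forecaster could see, and what not. It saw the two structures, the bonds that change, the level, the medium and what was asked. It saw no number of the calculation. So look at what it looked at: `CC(C)[C:2]#[C:9][CH2:4][O:8][C:5](C)=[CH2:7]>>CC(C)[C:2]([CH2:7][C:5](C)=[O:8])=[C:9]=[CH2:4]`.

As drawn, from left to right, this step is a propargyl Claisen-type [3,3]-sigmatropic rearrangement to an allene.

Read the drawing atom by atom. C2 and C9 are the alkyne carbons, and C2 bears the isopropyl group. C9 is joined to the methylene carbon C4, and C4 to the ether oxygen O8. O8 is joined to C5, which bears a methyl group and is double-bonded to the terminal methylene carbon C7. On the product side, C7-C2 is a new bond and O8-C4 is lost. C5-O8 has become a carbonyl, C7-C5 has dropped to a single bond, and C2, C9 and C4 make up an allene.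

The forecaster reasoned that the methyl group on C5 would make C7 a little more electron rich and would help the developing carbonyl. That should lower the barrier somewhat. The forecaster thought the isopropyl group on C2 could turn away and would matter little. The forecaster argued that bending the linear alkyne at C2 and C9 toward the allene geometry would cost something in the transition state. From these points the forecaster inferred a single figure for the barrier.

For the geometry, the forecaster expected O8-C4 to be stretched and C7-C2 to be still long at the transition state. The forecaster judged the step clearly exothermic, since it would trade an enol ether and an alkyne for a ketone and an allene. The forecaster concluded that the transition state should sit on the early side of the path.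

Now turn to the energies. For these, unless the sentence names something else, read every energy as electronic energy at PBE0-D3(BJ)/def2-TZVP on geometries from B3LYP-D3(BJ)/def2-SVP in the gas phase and every barrier as measured from the minimum at the reactant end of the path.

The step has to pass a 24.9 kcal/mol barrier at PBE0-D3(BJ)/def2-TZVP//B3LYP-D3(BJ)/def2-SVP in the gas phase, in electronic energy, above the minimum at the reactant end of the path. The blind forecast of 29.0 kcal/mol for the barrier in electronic energy above the minimum at the reactant end of the path at PBE0-D3(BJ)/def2-TZVP//B3LYP-D3(BJ)/def2-SVP in the gas phase turned out 4.1 kcal/mol too high.

Across the whole step the calculation arrives at a -25.5 kcal/mol reaction energy at PBE0-D3(BJ)/def2-TZVP//B3LYP-D3(BJ)/def2-SVP in the gas phase, in electronic energy, between the minima at the two ends of the path.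

What does the saddle point look like? The optimised structure has a single imaginary frequency of 529i cm-1, and the path has a single stage. In that mode, C7-C2 makes up 39% of the stretching of the two forming and breaking bonds in the imaginary mode, and O8-C4 makes up 61% of the stretching of the two forming and breaking bonds in the imaginary mode.

Take the bond being lost. The path starts with O8-C4 at 1.42 Å at the reactant end of the path and reaches O8-C4 at 1.78 Å at the transition state. The forecast of 1.90 Å for O8-C4 turned out 0.12 Å too long, which counts as a hit.

Now take the carbon-carbon bond being made. The path ends with C7-C2 at 1.52 Å at the product end of the path, and the saddle point has C7-C2 at 2.17 Å at the transition state. The forecast of 2.30 Å for C7-C2 turned out 0.13 Å too long, which counts as a hit.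

Lengths are one measure, and bond orders are another. By bond order is meant the Wiberg bond order in the IAO basis, by charge the IAO charge, at B3LYP-D3(BJ)/def2-SVP.

The saddle point has C7-C2 with a bond order of 0.35 at the transition state and O8-C4 with a bond order of 0.53. Around the ring the calculation has C5-O8 with a bond order of 1.32 and C4-C9 with a bond order of 1.36. The remaining ring bonds stand with C7-C5 with a bond order of 1.48 and C9-C2 with a bond order of 2.36.

How far have the two bonds come? C7-C2 has covered 36% of the way to its product bond order, and O8-C4 has covered 44% of the way to its product bond order. On average the two forming and breaking bonds stand at 40% of their change in bond order.

On the place of the saddle point along the path: the blind forecast that the transition state would be early holds: this is an early transition state.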